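Which bonds have to be made and broken in `C[CH2:4][OH:7].C[N:9]=[CH2:6]>>C[CH:4]=[O:7].C[NH:9][CH3:6]`? You make H4-C6 and H7-N9, and you break H4-C4 and O7-H7. The step drawn here, read from left to right, is an uncatalysed transfer of two hydrogens from an alcohol to an imine. What are you starting from? The alcohol is ethanol, `C[CH2:4][OH:7]`: C4 bears a methyl group, a second hydrogen besides H4, and O7, which carries H7. The imine, `[CH2:6]=[N:9]C`, has a methyl group on N9 and two hydrogens on C6. Where do the two hydrogens go? H4 passes from C4 to C6, and H7 passes from O7 to N9. And the heavy atoms? C4-O7 rises to a double bond, and C6-N9 drops to a single bond. You end with acetaldehyde, `CC=O`, and dimethylamine, `CNC`. The barriers told here are electronic energies, all at B3LYP-D3(BJ)/def2-SVP; the geometries are those optimised in the gas phase, and a solvent model enters by single-point energies on them; every barrier is taken from the separated molecules. This step's barrier stands at 18.1 kcal/mol in the gas phase and at 18.8 kcal/mol in a conductor-like polarizable continuum model of toluene: a change of +0.7 kcal/mol. With 167 steps of this class counted, this change of medium moves the barrier by +0.8 kcal/mol in the median; +0.4 kcal/mol to +1.1 kcal/mol covers eight of ten steps; this step is one of the counted; it lies within that span. When a further step of the class is taken up, add 0.8 kcal/mol to its barrier in the gas phase to estimate the one in the conductor-like model of toluene; the margin on that is 0.4 kcal/mol, the span's greatest distance from the median; the margin takes up the spread of the shift: how near a continuum model comes to a real solvent is another matter. For the step at hand, 18.1 kcal/mol plus 0.8 kcal/mol gives 18.9 kcal/mol; computed in the conductor-like model of toluene, the barrier is 18.8 kcal/mol, a distance of 0.1 kcal/mol, inside the margin; the barrier in the gas phase, left as it is, lies 0.7 kcal/mol from the value computed in the conductor-like model of toluene. For steps of this kind the more reliable ωB97M-V/def2-TZVP puts the gas-phase barrier about 11 kcal/mol higher than B3LYP-D3(BJ)/def2-SVP does, which would make it about 29 kcal/mol for this step.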